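Before you look at how the two paths part, look at what they share. Both start from the same pair of molecules, `C=C/[CH:9]=[N+:6](\C)[CH2-:4]` and `Cl[C:7]#[CH:1]`. Take the nitrogen compound. N6 carries a methyl group and the formal positive charge, and it stands between two carbons. C9 is double-bonded to N6 and carries the vinyl group, while C4 is a methylene end with the formal negative charge. The other molecule is a short alkyne: a triple bond joins C7, which carries the chlorine, to C1, which carries a hydrogen.

What must happen to these atoms on either path? C9 and C4 each take up one alkyne carbon, and a five-membered ring closes through N6. C9-N6 drops to a single bond. The bond joining C1 and C7 is drawn triple at the start and double in the product. The chlorine stays on C7, and the vinyl group stays on C9.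

Where, then, is the fork? It lies in the pairing of the ends. One path, the substituted carbon at unsubstituted carbon path, is drawn as `C=C/[CH:9]=[N+:6](\C)[CH2-:4].Cl[C:7]#[CH:1]>>C=C[C@@H:9]1[N:6](C)[CH2:4][C:7](Cl)=[CH:1]1`. Here C9-C1 forms and C4-C7 forms. You can read the name straight off the structures: C9, the carbon with the vinyl group, meets C1, the alkyne carbon that carries the hydrogen. The other, the substituted carbon at substituted carbon path, is drawn as `C=C/[CH:9]=[N+:6](\C)[CH2-:4].Cl[C:7]#[CH:1]>>C=C[C@@H:9]1[N:6](C)[CH2:4][CH:1]=[C:7]1Cl`. Here C9-C7 forms and C4-C1 forms, and C9 meets the alkyne carbon that carries the chlorine. Compare the two rings you end up with. In `C=C[C@H]1C=C(Cl)CN1C` the chlorine-bearing ring carbon is bonded to the methylene carbon, and in `C=C[C@H]1C(Cl)=CCN1C` it is bonded to the carbon with the vinyl group.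

We will follow each new bond through its bond order, and the bond orders are of Wiberg's kind, in the IAO basis, at B3LYP-D3(BJ)/def2-SVP. Now you have three open questions. How far have the new bonds come at each transition state? What barrier does each path show? And in what respects do the two transition states differ?

Start with the substituted carbon at unsubstituted carbon path. The saddle point shows C9-C1 at 2.62 Å and C4-C7 at 2.45 Å at the transition state of the substituted carbon at unsubstituted carbon path. How far have these two bonds come? C9-C1 stands at 14% of its change in bond order, and C4-C7 stands at 18% of its change in bond order.

Now turn to the substituted carbon at substituted carbon path. Its saddle point has C9-C7 at 2.62 Å and C4-C1 at 2.50 Å at the transition state of the substituted carbon at substituted carbon path. And the progress of these two bonds? C9-C7 stands at 13% of its change in bond order, and C4-C1 stands at 17% of its change in bond order.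

You are ready for the energies. Here the level is ωB97M-V/def2-TZVP//B3LYP-D3(BJ)/def2-SVP in the gas phase, energies are told in electronic energy and a barrier is measured from the separated molecules, save where something else is named. Set the two paths side by side, and the barrier in electronic energy above the separated molecules at ωB97M-V/def2-TZVP//B3LYP-D3(BJ)/def2-SVP in the gas phase on the substituted carbon at substituted carbon path, -0.4 kcal/mol, and that on the substituted carbon at unsubstituted carbon path, -0.6 kcal/mol, are about the same. How wide is the gap? The barrier in electronic energy above the separated molecules at ωB97M-V/def2-TZVP//B3LYP-D3(BJ)/def2-SVP in the gas phase of the substituted carbon at unsubstituted carbon path and that of the substituted carbon at substituted carbon path lie 0.2 kcal/mol apart, which counts as about the same. And the verdict? The substituted carbon at unsubstituted carbon path and the substituted carbon at substituted carbon path lie too close to name a winner.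

What do the two transition states look like next to each other? Begin with the distances. C9-C1 at the transition state of the substituted carbon at unsubstituted carbon path, 2.62 Å, is longer than C4-C7, 2.45 Å. On the other path, C4-C1 at the transition state of the substituted carbon at substituted carbon path, 2.50 Å, is shorter than C9-C7, 2.62 Å. Does that difference in distance carry over to bond order? C4-C7 and C9-C1 are about equally far along at the transition state of the substituted carbon at unsubstituted carbon path, and at the transition state of the substituted carbon at substituted carbon path, C4-C1 and C9-C7 are about equally far along. Where on the way to the ring do the saddle points stand? The transition state is early in both paths.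

What about the two products, measured against the starting pair? The reaction energy in electronic energy between the separate, relaxed molecules of the two sides at ωB97M-V/def2-TZVP//B3LYP-D3(BJ)/def2-SVP in the gas phase on the substituted carbon at substituted carbon path, -91.2 kcal/mol, and that on the substituted carbon at unsubstituted carbon path, -90.6 kcal/mol, are about the same. Turn, finally, to the method that produced the geometries, and the barrier in electronic energy above the separated molecules at B3LYP-D3(BJ)/def2-SVP in the gas phase on the substituted carbon at substituted carbon path, -2.4 kcal/mol, and that on the substituted carbon at unsubstituted carbon path, -2.5 kcal/mol, are about the same.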